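`c1([s:7][c:5]([c:9]([CH3:6])c1)-[c:4]1[cH:8]nc(OC)c[c:1]1[CH3:2])S(=O)(NC(=O)Nc1sc(Br)cn1)=O`

Start with the groups that flank the bond C4-C5 in this molecule: `c1([s:7][c:5]([c:9]([CH3:6])c1)-[c:4]1[cH:8]nc(OC)c[c:1]1[CH3:2])S(=O)(NC(=O)Nc1sc(Br)cn1)=O`. Around C4-C5, C9 bears a methyl group, S7 is bare, C1 bears a methyl group and C8 bears a hydrogen. The ring holding C4 is a pyridine with a methoxy group beside its nitrogen, and the ring holding C5 is a thiophene. The carbon on the far side of S7 carries a sulfonyl group, and from there a urea chain runs out to a thiazole ring bearing bromine. Both energies and geometries stem from a neural network potential named OrbMol v2. What moves here? Each ring swings as a unit about the single bond C4-C5, and no bond forms or breaks, which is why one drawing serves for both ends of the motion. What happens here is a turn about the bond between two aromatic rings, by way of the flat form. Put a finger on C1 and C8 in one ring, then on S7 and C9 in the other. Which atoms meet as the rings pass? In the flat form C1 lines up with S7, and C8 with C9. That leaves you three questions the drawing alone cannot settle: how far the ring planes stand apart, how tight each edge gets, and what the passage costs. Follow the motion through its three points, then. How do the ring planes stand at each one? Before the turn the angle between the two ring planes is about 65°, at the transition state 0°, after the turn about 80°. At the saddle point the torsion C1-C4-C5-C9 comes to 180°. Does the hinge itself give along the way? C4-C5 is 1.48 Å before the turn, 1.49 Å at the saddle point and 1.48 Å after the turn, and the angle C4-C5-S7 is 120° at all three points. A second flat form, C1 beside C9, was left out. Now look along the two edges of the form you do have. How tight do they get? On the edge where C1 faces S7, the closest contact at the saddle point is H2···S7 at 2.62 Å. Where C8 passes C9, the nearest approach is H8···H6 at 2.01 Å. Turn next to the energies, and keep in mind where they come from. The potential imitates ωB97M-V in def2-TZVPD. What does the passage cost, and do the two ends differ? Values are gas-phase electronic energy, counted from the starting minimum. The rings pass through the saddle point over a 7.3 kcal/mol barrier. The path began from a single initial conformer. The end minus the start comes to 0.3 kcal/mol, and the two count as level.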